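Start with the drawing in front of you and look at what sits on the reacting atoms: `COc1cccc([C@@H:4]2[CH:6]=[CH:1][CH2:9][S@:5](=O)[O:3]2)c1>>COc1cccc(/[CH:4]=[CH:6]\[CH:1]=[CH2:9])c1.O=[S:5]=[O:3]`. The step drawn here, read from left to right, is a retro-hetero-Diels-Alder loss of sulfur dioxide from a sultine to a diene.

What do you have on the left? One molecule with a ring of six atoms: running round it you meet C4, C6, C1, C9, S5 and O3, and O3 closes back onto C4. C4 carries one hydrogen and a methoxyphenyl ring, with the methoxy group meta to the point of attachment. C6 and C1 each carry one hydrogen and share the ring's double bond. C9 is a methylene group. S5 carries a second oxygen, unlabelled, drawn with a double bond to sulfur. C4 and S5 are both drawn as stereocentres.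

And on the right? Two molecules. One is an open chain of four carbons, C4, C6, C1 and C9, with the methoxyphenyl ring on C4 and a methylene end at C9. Its C6-C4 double bond is drawn cis, with the methoxyphenyl ring and C1 on the same side. The other molecule is sulfur dioxide, made of S5, O3 and the unlabelled oxygen.

Which bonds are gone? C9-S5 breaks and C4-O3 breaks. Which are new? No two atoms that stand apart in the ring become bonded. C6-C4 rises to a double bond, C9-C1 rises to a double bond, C1-C6 drops to a single bond, and O3-S5 rises to a double bond.

The two levels differ in how the energy is computed, not in the structures: the geometries are those of B3LYP-D3(BJ)/def2-SVP; each reaction energy is taken between the separate, relaxed molecules of the two sides; the energies are electronic, in the gas phase. The reaction energy of this step is 5.4 kcal/mol at B3LYP/def2-SVP, 12.8 kcal/mol at B3LYP-D3(BJ)/def2-SVP: the reaction energy shifts by +7.4 kcal/mol. For this class (326 counted steps), the median shift is +7.7 kcal/mol, with eight of ten between +6.0 kcal/mol and +8.9 kcal/mol; this step is among those counted and lies inside that span. For a further step in this class, the estimate of the reaction energy at B3LYP-D3(BJ)/def2-SVP is the value at B3LYP/def2-SVP plus 7.7 kcal/mol, give or take 1.7 kcal/mol, that span's farthest reach from its median; it is the shift's spread that the margin measures: how near either level comes to the true value is another matter. This step by the rule: 5.4 kcal/mol plus 7.7 kcal/mol comes to 13.1 kcal/mol; the calculation at B3LYP-D3(BJ)/def2-SVP has 12.8 kcal/mol, a gap of 0.3 kcal/mol, inside the margin. A basis as small as def2-SVP describes oxidised sulfur poorly. On the same geometries the more reliable ωB97M-V/def2-TZVP gives this step a reaction energy of +7.3 kcal/mol.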